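The bonds to make and to break carry the atom labels of the drawn reaction, `[BH3-:9][NH3+:4].COC(=O)CC[C:7](C)=[O:1]>>[BH2:9][NH2:4].COC(=O)CC[C@H:7](C)[OH:1]`. As drawn, from left to right, this step is a transfer of two hydrogens from an amine borane to a carbonyl group. H4-O1 and H9-C7 are new on the product side, while H4-N4 and B9-H9 are gone. The first molecule on the left, `[BH3-:9][NH3+:4]`, joins boron to nitrogen. B9 bears three hydrogens, H9 among them, and a formal negative charge; N4 bears three hydrogens, H4 among them, and a formal positive charge. The second molecule, `COC(=O)CC[C:7](C)=[O:1]`, is a ketone with a methyl ester group at the far end of its chain. Its carbonyl carbon C7 is double-bonded to O1 and carries a methyl group and a chain of two methylene groups leading to the ester carbon. On the right, `[BH2:9][NH2:4]` has two hydrogens on B9 and two on N4, and it is drawn with no formal charges. H9 passes from B9 to C7, and H4 passes from N4 to O1. C7-O1 drops to a single bond. In `COC(=O)CC[C@H:7](C)[OH:1]`, O1 is a hydroxyl oxygen, and C7 has four different substituents: the hydroxyl group, the former H9, the methyl group and the chain. This stereocentre is drawn with one defined configuration. A reaction energy is the difference between the separate, relaxed molecules of the two sides; the energies are electronic, in the gas phase; one set of geometries, optimised at B3LYP-D3(BJ)/def2-SVP, serves both levels. This step's reaction energy reads -22.1 kcal/mol at M06-2X/def2-TZVP and -19.7 kcal/mol at ωB97M-V/def2-TZVP: the reaction energy shifts by +2.4 kcal/mol. Over 296 counted steps of this class, shifts run from +2.0 kcal/mol to +2.7 kcal/mol in eight cases of ten, with a median of +2.3 kcal/mol; this step, one of those counted, lies inside that span. For a further step in this class, add 2.3 kcal/mol to its reaction energy at M06-2X/def2-TZVP to estimate the one at ωB97M-V/def2-TZVP, with a margin of 0.4 kcal/mol, that span's farthest reach from its median; the margin tells how well the one level can stand in for the other in this class, not how accurate either is. This step by the rule: -22.1 kcal/mol plus 2.3 kcal/mol comes to -19.8 kcal/mol; the calculation at ωB97M-V/def2-TZVP has -19.7 kcal/mol, 0.1 kcal/mol away, inside the margin.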